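The reaction as drawn is `CO[C:2]([O:4][CH2:8][C:7](c1ccc(Cl)cc1)=[CH2:9])=[S:3]>>CO[C:2](=[O:4])[S:3][CH2:9][C:7](c1ccc(Cl)cc1)=[CH2:8]`. The reacting carbon C2 bears a methoxy group, and C7 bears a para-chlorophenyl ring; C8 and C9 are methylene carbons, each with two hydrogens. As drawn, from left to right, this step is a [3,3] rearrangement of an O-allylic thiono compound to the S-allylic thiolo compound, drawn as one step. The reactant `[CH2:9]=[C:7]([CH2:8][O:4][C:2](=[S:3])OC)c1ccc(Cl)cc1` has three partners at C2: the methoxy oxygen, O4 by a single bond, and S3 by a double bond, which makes C2 a thiocarbonyl carbon. O4 links C2 to the methylene carbon C8, C8 is attached to C7, and C7 is double-bonded to the terminal methylene carbon C9. The aryl ring therefore stands on the middle carbon of the three-carbon unit C8-C7-C9. The product `[CH2:8]=[C:7]([CH2:9][S:3][C:2](=[O:4])OC)c1ccc(Cl)cc1` has C2 as a carbonyl carbon, with a double bond to O4, a single bond to S3, and the methoxy oxygen as its third partner. S3 links C2 to the methylene carbon C9, C9 is attached to C7, and C7 is double-bonded to the terminal methylene carbon C8. Reactant and product are isomers. S3-C9 is the new bond on the product side, and O4-C8 is gone from it. C2-O4 rises to a double bond, while S3-C2 drops to a single bond. In the carbon unit, C8-C7 rises to a double bond and C7-C9 drops to a single bond. S3 has one bonded partner in the reactant, C2, and two in the product, C2 and C9. O4 has two bonded partners in the reactant, C2 and C8, and one in the product, C2. By reaction energy is meant the difference between the reactant and the product, each at its lowest located minimum; the geometries come from B3LYP-D3(BJ)/def2-SVP and stay the same at both levels; electronic energies in the gas phase are used throughout. This step's reaction energy reads -14.9 kcal/mol at M06-2X/def2-TZVP and -16.3 kcal/mol at ωB97M-V/def2-TZVP; the shift is -1.4 kcal/mol. For this class (344 counted steps), the shift has its median at -1.4 kcal/mol; -1.8 kcal/mol to -1.1 kcal/mol holds eight of ten; among those counted, this step lies inside that span. As to a further step of the class, the estimate of the reaction energy at ωB97M-V/def2-TZVP is the value at M06-2X/def2-TZVP less 1.4 kcal/mol, with a margin of 0.4 kcal/mol, as far as that span reaches from the median; it is the shift's spread that the margin measures: how near either level comes to the true value is another matter. Worked on this step, -14.9 kcal/mol less 1.4 kcal/mol makes -16.3 kcal/mol: the value at ωB97M-V/def2-TZVP, to the tenth.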